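Question: for the ring closure `C/[C:6](N)=[CH:1]/[CH:2]=[C:9](N)N>>C[C@@:6]1(N)[C:9](N)(N)[CH:2]=[CH:1]1`, what would one forecast from the structures alone for the barrier, for the length of the new bond and for the position of the transition state, and what does the calculation give?

The forecaster thought at once of a thermal ring closure of a diene to a cyclobutene. It reasoned that such a closure should cost energy, since a pi bond would be traded for a sigma bond in a small ring. The forecaster concluded that the transition state should therefore be late, with the new bond already substantially formed. The forecaster argued that the amino groups at both ends would push electron density onto the two carbons to be joined, so that these would be expected to repel each other. It thought that the carbon with two amino groups would be reluctant to give up the conjugation of its lone pairs. The forecaster held that the methyl group would add a further cost during the twisting of the ends. The forecaster judged that all of this should put the barrier above that of an unsubstituted diene and should move the transition state further toward the product. The forecaster expected a long sigma bond in the product, and it inferred that the forming bond at the transition state should also be somewhat longer than usual for a closure of this kind.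

The structures themselves say this. In the reactant `C/[C:6](N)=[CH:1]/[CH:2]=[C:9](N)N` C6 carries a methyl group and one amino group, and C9 carries two amino groups. C9-C6 forms, which closes a ring of four atoms, C6, C1, C2 and C9. C9-C2 drops to a single bond. C6-C1 drops to a single bond. C2-C1 rises to a double bond. The product is `C[C@@:6]1(N)[C:9](N)(N)[CH:2]=[CH:1]1`.

As for the course of the path, the path has a single stage. The saddle point carries a single imaginary frequency of 498i cm-1. At that point the calculation gives a C9-C6 distance of 2.22 Å at the transition state, and at the far end it gives a C9-C6 distance of 1.63 Å at the product end of the path. A word on terms: by bond order is meant the Wiberg bond order in the IAO basis, by charge the IAO charge, at B3LYP-D3(BJ)/def2-SVP. The calculation finds C9-C6 with a bond order of 0.40 at the transition state, and C9-C6 stands at 44% of its change in bond order. Around the ring it finds C9-C2 with a bond order of 1.22, C2-C1 with a bond order of 1.60 and C6-C1 with a bond order of 1.25. On the two carbons that join, the calculation puts 0.21 e on C9 and 0.08 e on C6.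

Now the energies, with their convention: barriers are counted from the minimum at the reactant end of the path; unless something else is named they are given in electronic energy, in the gas phase, at ωB97M-V/def2-TZVP//B3LYP-D3(BJ)/def2-SVP. The calculation gives a 55.9 kcal/mol barrier in electronic energy above the minimum at the reactant end of the path at ωB97M-V/def2-TZVP//B3LYP-D3(BJ)/def2-SVP in the gas phase. For the whole step it gives a reaction energy of 20.1 kcal/mol in electronic energy between the minima at the two ends of the path at ωB97M-V/def2-TZVP//B3LYP-D3(BJ)/def2-SVP in the gas phase.

The verdicts come item by item. On the height of the climb: the blind forecast of 44.0 kcal/mol for the barrier in electronic energy above the minimum at the reactant end of the path at ωB97M-V/def2-TZVP//B3LYP-D3(BJ)/def2-SVP in the gas phase came out 11.9 kcal/mol too low. On the new bond: the blind forecast of 2.20 Å for C9-C6 at the transition state came out 0.02 Å too short, which counts as a hit. On the place of the saddle point along the path: the blind forecast that the transition state would be late does not hold: this is a central transition state.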